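In the step as drawn, `CC(=O)/[CH:9]=[N+:3](/C)[O-:1].CO/[CH:8]=[CH:7]/C#N>>CO[C@@H:8]1[C@H:9](C(C)=O)[N:3](C)[O:1][C@H:7]1C#N`, C9 carries an acetyl group and a hydrogen and stands in a double bond to N3. N3 bears a methyl group, O1 and a formal positive charge, and O1 bears the formal negative charge. In the partner molecule, C8 carries a methoxy group and C7 a cyano group, with a double bond between these two carbons.

On the right of the arrow, C9-C8 is a new bond and O1-C7 is a new bond, and a five-membered ring closes through C8, C9, N3, O1 and C7. C9-N3 drops to a single bond, and C8-C7 drops to a single bond.

As drawn, from left to right, this step is a 1,3-dipolar cycloaddition of a nitrone to an alkene.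

How high is the barrier of this step, and how far does that number differ from one level to another? The saddle point and the minima on both sides were optimised at B3LYP-D3(BJ)/def2-SVP, and every other level here is a single point on those structures. The transition state is endo, with the acetyl carbonyl group s-trans to the reacting C9-N3 double bond, and its reacting atoms form a ring of five atoms.

The level is B3LYP-D3(BJ)/def2-SVP in the gas phase, the energies are given in electronic energy and a barrier is counted from the separated molecules, unless something else is named. The geometry's own level arrives at a 14.0 kcal/mol barrier in electronic energy above the separated molecules at B3LYP-D3(BJ)/def2-SVP in the gas phase. For the whole step it finds a reaction energy that comes to -14.8 kcal/mol in electronic energy between the separate, relaxed molecules of the two sides at B3LYP-D3(BJ)/def2-SVP in the gas phase.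

What does B3LYP/6-31G(d) give on the same structures? Its answer for the barrier is a 23.6 kcal/mol barrier in electronic energy above the separated molecules at B3LYP/6-31G(d)//B3LYP-D3(BJ)/def2-SVP in the gas phase. For the whole step there stands a reaction energy that comes to -7.5 kcal/mol in electronic energy between the separate, relaxed molecules of the two sides at B3LYP/6-31G(d)//B3LYP-D3(BJ)/def2-SVP in the gas phase. From B3LYP-D3(BJ)/def2-SVP to B3LYP/6-31G(d)//B3LYP-D3(BJ)/def2-SVP the barrier, counted from the separated molecules, rises by 9.6 kcal/mol; both barriers are in electronic energy in the gas phase.

Now a different name, PBE0-D3(BJ)/def2-TZVP, and with it a different basis set. Here the step meets an 18.2 kcal/mol barrier in electronic energy above the separated molecules at PBE0-D3(BJ)/def2-TZVP//B3LYP-D3(BJ)/def2-SVP in the gas phase. Its two sides are set apart by a reaction energy that comes to -16.3 kcal/mol in electronic energy between the separate, relaxed molecules of the two sides at PBE0-D3(BJ)/def2-TZVP//B3LYP-D3(BJ)/def2-SVP in the gas phase. From B3LYP-D3(BJ)/def2-SVP to PBE0-D3(BJ)/def2-TZVP//B3LYP-D3(BJ)/def2-SVP the barrier, counted from the separated molecules, rises by 4.2 kcal/mol; both barriers are in electronic energy in the gas phase.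

The same basis set comes with M06-2X/def2-TZVP. What stands there? The calculation has a 20.4 kcal/mol barrier in electronic energy above the separated molecules at M06-2X/def2-TZVP//B3LYP-D3(BJ)/def2-SVP in the gas phase. The step as a whole has a reaction energy that comes to -19.3 kcal/mol in electronic energy between the separate, relaxed molecules of the two sides at M06-2X/def2-TZVP//B3LYP-D3(BJ)/def2-SVP in the gas phase. From B3LYP-D3(BJ)/def2-SVP to M06-2X/def2-TZVP//B3LYP-D3(BJ)/def2-SVP the barrier, counted from the separated molecules, rises by 6.4 kcal/mol; both barriers are in electronic energy in the gas phase.

Two levels remain, one functional with two basis sets. Start with ωB97X-D/def2-SVP, whose basis set is that of the geometry's own level. This one yields a 16.1 kcal/mol barrier in electronic energy above the separated molecules at ωB97X-D/def2-SVP//B3LYP-D3(BJ)/def2-SVP in the gas phase. Beside it stands a reaction energy that comes to -22.5 kcal/mol in electronic energy between the separate, relaxed molecules of the two sides at ωB97X-D/def2-SVP//B3LYP-D3(BJ)/def2-SVP in the gas phase. From B3LYP-D3(BJ)/def2-SVP to ωB97X-D/def2-SVP//B3LYP-D3(BJ)/def2-SVP the barrier, counted from the separated molecules, rises by 2.1 kcal/mol; both barriers are in electronic energy in the gas phase.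

And with the basis set changed, at ωB97X-D/def2-TZVP? The saddle point then lies at a 22.2 kcal/mol barrier in electronic energy above the separated molecules at ωB97X-D/def2-TZVP//B3LYP-D3(BJ)/def2-SVP in the gas phase. The step as a whole comes to a reaction energy that comes to -16.3 kcal/mol in electronic energy between the separate, relaxed molecules of the two sides at ωB97X-D/def2-TZVP//B3LYP-D3(BJ)/def2-SVP in the gas phase. From B3LYP-D3(BJ)/def2-SVP to ωB97X-D/def2-TZVP//B3LYP-D3(BJ)/def2-SVP the barrier, counted from the separated molecules, rises by 8.2 kcal/mol; both barriers are in electronic energy in the gas phase.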